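`C/[C:3](=[CH:1]/[C:9](C(F)(F)F)=[O:6])[O:8][C:4](=O)c1ccoc1>>C[C:3](/[CH:1]=[C:9](/C(F)(F)F)[O:6][C:4](=O)c1ccoc1)=[O:8]`

`C/[C:3](=[CH:1]/[C:9](C(F)(F)F)=[O:6])[O:8][C:4](=O)c1ccccc1F>>C[C:3](/[CH:1]=[C:9](/C(F)(F)F)[O:6][C:4](=O)c1ccccc1F)=[O:8]`

Read from left to right, both reactions drawn here are of one class: each is a 1,5-shift of an acyl group between the two oxygens of an enol ester of a 1,3-dicarbonyl compound.

The single change between the two structures is the ring on the acyl carbon C4, the atom that gains one bond and loses another: a 3-furyl group in the 3-furyl member, a 2-fluorophenyl group in the 2-fluorophenyl member. The furan ring has five atoms, one of them oxygen, and one carbon separates its point of attachment from that oxygen. The benzene ring has six carbons, and the fluorine stands on the ring carbon next to the point of attachment. Each reactant is built on one skeleton: a methyl group and O8 stand on C3, C3 is double-bonded to C1, and C1 is joined to C9, which bears a trifluoromethyl group and the carbonyl oxygen O6. O8 carries the acyl group, and C4 keeps its own carbonyl oxygen from reactant to product. In both reactions the new bond O6-C4 forms and O8-C4 breaks. In the same step C3-O8 rises to a double bond, O6-C9 drops to a single bond, C9-C1 rises to a double bond and C1-C3 drops to a single bond. Each product is again an enol ester: C3 is now a ketone carbon bearing the methyl group, and C9 bears the trifluoromethyl group and O6, which carries the acyl group with its ring.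

Gaps of 1.0 kcal/mol or less are left uncalled; no structure is optimised anew for either level: the geometries are those of B3LYP-D3(BJ)/def2-SVP; the two barriers have one kind of zero: the reactant at its lowest located minimum; the kind of energy and the medium stay the same throughout: electronic energy, in the gas phase.

The 3-furyl member comes to a barrier of 21.8 kcal/mol at M06-2X/def2-TZVP, the 2-fluorophenyl member to one of 18.7 kcal/mol, a gap of 3.1 kcal/mol with the 2-fluorophenyl member as the lower.

At ωB97M-V/def2-TZVP, the 3-furyl member has a barrier of 19.2 kcal/mol and the 2-fluorophenyl member one of 16.2 kcal/mol; between the two lies a gap of 3.0 kcal/mol, the 2-fluorophenyl member being the lower.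

From M06-2X/def2-TZVP to ωB97M-V/def2-TZVP the 3-furyl member's barrier moves by -2.6 kcal/mol and the 2-fluorophenyl member's by -2.5 kcal/mol; the gap, the 2-fluorophenyl member's barrier less the 3-furyl member's, goes from -3.1 kcal/mol to -3.0 kcal/mol: a move of 0.1 kcal/mol.

With 311 pairs of 235 reactions of this class counted, barriers move by 2.3 kcal/mol in the median, gaps by 0.2 kcal/mol, each taken without its sign; in eight of ten pairs the gap moves by 0.4 kcal/mol at most; where the gap is called at M06-2X/def2-TZVP, in 170 pairs, the order holds at ωB97M-V/def2-TZVP in 158, turns in none and is too close to call in 12; this pair is one of those counted.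

Turning to a further pair of the class, the estimate of the gap at ωB97M-V/def2-TZVP is the gap at M06-2X/def2-TZVP, to within 0.4 kcal/mol in eight cases of ten; a barrier by itself moves by 2.3 kcal/mol in the median, at least twice as far as a gap (0.2 kcal/mol); the 0.4 kcal/mol comes from the spread of the gaps' moves and holds nothing of the error of either level.

This pair's own move of the gap, 0.1 kcal/mol, lies within the 0.4 kcal/mol of eight in ten; the pair's order holds: the 2-fluorophenyl member has the lower barrier at M06-2X/def2-TZVP and at ωB97M-V/def2-TZVP.

How often such an estimate holds was counted on some computed cases of the class; for further cases it may hold less often.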